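Let us start with what is drawn on the board. The first molecule, `N#C[C:3]1=[CH:6]CC[CH:5]=[CH:8]1`, is a six-membered carbocycle with two double bonds next to each other, and a cyano group sits on C3, an inner carbon of that four-carbon unit. C6 and C5 are its ends, each bearing one hydrogen and each joined to a ring methylene. The second molecule, `N#C[CH:1]=[CH2:4]`, is an alkene with a cyano group on C1 and a plain methylene at C4. Two bonds form, C6-C4 and C5-C1. C6-C3 drops to a single bond, C8-C5 drops to a single bond, C4-C1 drops to a single bond, and C3-C8 rises to a double bond. The outcome is the bridged bicycle `N#CC1=C[C@H]2CC[C@@H]1C[C@@H]2C#N`, reached here by the exo approach through a ring of six reacting atoms.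

How high would one put the climb with no computer at hand? The forecaster reasoned that the cyano group on each partner leaves neither of them a good donor. It thought that this mismatch should weaken the interaction behind the new bonds, so the barrier should sit above that of a plain hydrocarbon pair. The forecaster judged that the ring, fixing the four-carbon unit in the needed shape, should help somewhat. For the reaction energy, the forecaster argued that trading two pi bonds for two sigma bonds should release a lot of energy. It expected the bridged skeleton and the alkene's lost conjugation with its cyano group to take some of that back.

Before any energy goes on the board we fix our convention: barriers are counted from the separated molecules; unless something else is named they are given in electronic energy, in the gas phase, at ωB97M-V/def2-TZVP//B3LYP-D3(BJ)/def2-SVP. For this saddle point we then write down an 18.6 kcal/mol barrier in electronic energy above the separated molecules at ωB97M-V/def2-TZVP//B3LYP-D3(BJ)/def2-SVP in the gas phase. On the barrier, the blind forecast of 22.0 kcal/mol for the barrier in electronic energy above the separated molecules at ωB97M-V/def2-TZVP//B3LYP-D3(BJ)/def2-SVP in the gas phase was 3.4 kcal/mol too high. The blind forecast of -34.0 kcal/mol for the reaction energy in electronic energy between the separate, relaxed molecules of the two sides at ωB97M-V/def2-TZVP//B3LYP-D3(BJ)/def2-SVP in the gas phase was 6.0 kcal/mol too high.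

Now we ask where the count begins. The two partners can meet in a complex on the way, and from that starting point the calculation gives a 24.4 kcal/mol barrier in electronic energy above the complex of the two partners at ωB97M-V/def2-TZVP//B3LYP-D3(BJ)/def2-SVP in the gas phase. At the geometry's own level, counted from the complex of the two partners the barrier in electronic energy at B3LYP-D3(BJ)/def2-SVP in the gas phase is 7.4 kcal/mol higher than counted from the separated molecules. One caution: in a basis of this size each partner borrows the other's basis functions once the two are close, which lowers the complex and the transition state by a few kcal/mol against the separated molecules (basis-set superposition).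

What remains is the method applied to these same structures: on the geometries optimised at B3LYP-D3(BJ)/def2-SVP, the saddle point's and those of the minima on both sides, the barrier in electronic energy above the separated molecules in the gas phase comes to 10.9 kcal/mol at B3LYP-D3(BJ)/def2-SVP, 14.4 kcal/mol at B3LYP-D3(BJ)/def2-TZVP, 11.6 kcal/mol at PBE0-D3(BJ)/def2-TZVP, 19.0 kcal/mol at ωB97X-D/def2-TZVP and 18.6 kcal/mol at ωB97M-V/def2-TZVP.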